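`[BH3-:7][NH3+:3].COC[C:2](c1ccoc1)=[O:8]>>[BH2:7][NH2:3].COC[C@H:2](c1ccoc1)[OH:8]`

`[BH3-:7][NH3+:3].COC[C:2](c1ccc(F)cc1)=[O:8]>>[BH2:7][NH2:3].COC[C@@H:2](c1ccc(F)cc1)[OH:8]`

Each of the two reactions drawn here, read from left to right, is a transfer of two hydrogens from an amine borane to a carbonyl group.

Same in both reactions: the amine borane and the reacting core of the ketone. The amine borane is drawn with a negative formal charge on boron B7 and a positive one on nitrogen N3; H7 is one of the three hydrogens on B7, and H3 is one of the three on N3. In the ketone, carbonyl carbon C2 is double-bonded to O8 and also carries a methoxymethyl group. Two bonds form, H7-C2 and H3-O8. Two bonds break, B7-H7 and H3-N3. C2-O8 drops to a single bond. The changed group is the ring on C2, so it sits directly on an atom that gains a bond. In the 3-furyl member, it is a five-membered ring with one ring oxygen, joined to C2 through a ring carbon that is not adjacent to that oxygen. In the 4-fluorophenyl member, it is a six-membered carbon ring with fluorine on the carbon opposite the one joined to C2. Each member gives the same boron-nitrogen product, with two hydrogens on B7 and two on N3. The other product is an alcohol: C2 holds the former H7, the ring and the methoxymethyl group, and O8 holds the former H3.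

Either member's barrier starts from the separated molecules; two barriers that lie 1.0 kcal/mol or less apart count as too close to call; the numbers compared are electronic energies in the gas phase; the geometries come from B3LYP-D3(BJ)/def2-SVP for both levels.

The 3-furyl member's barrier stands at 6.3 kcal/mol and the 4-fluorophenyl member's at 5.2 kcal/mol at M06-2X/def2-TZVP; the gap is 1.1 kcal/mol, and the lower barrier is the 4-fluorophenyl member's.

The 3-furyl member comes to a barrier of 8.1 kcal/mol at ωB97M-V/def2-TZVP, the 4-fluorophenyl member to one of 6.9 kcal/mol: the two lie 1.2 kcal/mol apart, and the 4-fluorophenyl member has the lower barrier.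

The barriers move by +1.8 kcal/mol for the 3-furyl member and by +1.7 kcal/mol for the 4-fluorophenyl member between M06-2X/def2-TZVP and ωB97M-V/def2-TZVP: the gap (the 4-fluorophenyl member's barrier less the 3-furyl member's) goes from -1.1 kcal/mol to -1.2 kcal/mol and so moves by 0.1 kcal/mol.

Over 85 counted pairs, made of 88 reactions of this class, by size, the median move is 1.9 kcal/mol for a barrier and 0.2 kcal/mol for a gap, and eight gaps of ten move by 0.3 kcal/mol or less; 49 of the pairs have a gap that is called at M06-2X/def2-TZVP: at ωB97M-V/def2-TZVP the order is kept in 48 of these, turned round in none and too close to call in 1; the count holds this pair too.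

As for a further pair of this class, take the gap at M06-2X/def2-TZVP as the estimate of the gap at ωB97M-V/def2-TZVP, usually to within 0.3 kcal/mol; a single barrier is another matter: its median move, 1.9 kcal/mol, is at least twice the gap's, 0.2 kcal/mol; these numbers leave aside how near either level comes to the truth.

This pair's gap moves by 0.1 kcal/mol, within the 0.3 kcal/mol that eight of ten keep; the order of the two holds, with the 4-fluorophenyl member the lower at M06-2X/def2-TZVP as at ωB97M-V/def2-TZVP.

How often such an estimate holds was counted on some computed cases of the class; for further cases it may hold less often.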